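`C[C@H:7]1[CH:3]=[CH:5][CH2:4][N:9]=[N:6]1>>C/[CH:7]=[CH:3]/[CH:5]=[CH2:4].[N:9]#[N:6]`

`N#Cc1cccc([C@H:7]2[CH:3]=[CH:5][CH2:4][N:9]=[N:6]2)c1>>N#Cc1cccc(/[CH:7]=[CH:3]/[CH:5]=[CH2:4])c1.[N:9]#[N:6]`

As drawn, from left to right, either reaction is a retro-Diels-Alder loss of dinitrogen from a 3,6-dihydropyridazine to a diene.

The ring stays the same in the methyl member and the 3-cyanophenyl member: each starting molecule is a six-membered ring of four carbons and two adjacent nitrogens. Walking round that ring, C7 carries one hydrogen and the varied group, and it is joined to C3 and N6. C3 is double-bonded to C5, C5 is joined to the methylene carbon C4, C4 is joined to N9, N9 is double-bonded to N6, and N6 is joined back to C7. Two bonds break, C7-N6 and C4-N9, and no new bond forms between atoms that were apart. Within the chain, C7-C3 rises to a double bond, C5-C4 rises to a double bond and C3-C5 drops to a single bond. N9-N6 rises to a triple bond. The one change is the group on C7, which is an atom of a breaking bond. In the methyl member that group is a methyl group. In the 3-cyanophenyl member it is a benzene ring attached directly to C7, with its cyano group meta to that attachment and further off from the reacting atoms. The products are dinitrogen, from N9 and N6, and an open-chain diene running C7, C3, C5, C4, with the group still on C7 and a methylene end at C4.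

Both kinds of energy rest on the geometries computed at B3LYP-D3(BJ)/def2-SVP, and the harmonic frequencies are computed there too; the numbers compared are barriers at B3LYP-D3(BJ)/def2-SVP in the gas phase; a gap is called only where it is larger than 1.0 kcal/mol; a barrier means, for both members, the height above the reactant at its lowest located minimum; a zero-point-corrected energy holds the electronic energy and the zero-point energy of the harmonic vibrations.

The barriers in electronic energy are 8.4 kcal/mol for the methyl member and 6.1 kcal/mol for the 3-cyanophenyl member; between the two lies a gap of 2.3 kcal/mol, the 3-cyanophenyl member being the lower.

The methyl member's barrier stands at 6.7 kcal/mol and the 3-cyanophenyl member's at 4.4 kcal/mol in the zero-point-corrected energy; between the two lies a gap of 2.3 kcal/mol, the 3-cyanophenyl member being the lower.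

Going from electronic energy to the zero-point-corrected energy, the barrier of the methyl member moves by -1.7 kcal/mol, that of the 3-cyanophenyl member by -1.7 kcal/mol: taken as the 3-cyanophenyl member's barrier less the methyl member's, the gap is -2.3 kcal/mol before the change and after, the same to the tenth.

Over 315 counted pairs, made of 253 reactions of this class, a gap moves by 0.1 kcal/mol in the median where a barrier moves by 1.8 kcal/mol (sizes alone), and by 0.3 kcal/mol or less in eight pairs of ten; 144 of the pairs have a gap that is called in electronic energy: in the zero-point-corrected energy the order is kept in 131 of these, turned round in none and too close to call in 13; this pair is one of those counted.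

Turning to a further pair of the class, what the gap is in electronic energy serves as the estimate in the zero-point-corrected energy, and eight of ten stay within 0.3 kcal/mol of that; a barrier by itself moves by 1.8 kcal/mol in the median, at least twice as far as a gap (0.1 kcal/mol); none of these numbers says how accurate the harmonic treatment is.

Here the gap moves by 0.0 kcal/mol, which is within the allowance of 0.3 kcal/mol; the order of the two holds, with the 3-cyanophenyl member the lower in electronic energy as in the zero-point-corrected energy.

How often such an estimate holds was counted on some computed cases of the class; for further cases it may hold less often.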